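Which bonds have to be made and broken in `COB(OC)[C:5]1=[CH:3][C@@H:10]2[C:6](C(F)(F)F)=[CH:1][C@H:4]1[C:8](=O)[O:2]2>>O=[C:8]=[O:2].COB(OC)[c:5]1[cH:4][cH:1][c:6](C(F)(F)F)[cH:10][cH:3]1`? The step drawn here, read from left to right, is a retro-Diels-Alder loss of carbon dioxide from the bicyclic adduct of a 2-pyrone and an alkyne. Two bonds have to be broken, C4-C8 and C10-O2. The bonds to be made are pi bonds between atoms already joined.

The reactant is a bicyclic molecule whose two bridgehead carbons, C4 and C10, each bear one hydrogen. One bridge is the lactone unit: the carbonyl carbon C8 is bonded to C4 and to the ring oxygen O2, and O2 is bonded to C10. Another bridge holds the double bond C5-C3, with C5 joined to C4 and C3 joined to C10; C5 bears the dimethoxyboryl group and C3 one hydrogen. The remaining bridge holds the double bond C1-C6, with C1 joined to C4 and C6 joined to C10; C6 bears the trifluoromethyl group and C1 one hydrogen. These two carbon bridges and the bridgeheads form a six-membered ring, which the lactone unit spans.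

The lactone unit leaves as carbon dioxide: O2-C8 rises to a double bond, and C8 is bonded to its two oxygens alone. The six-membered ring becomes a benzene ring. C4-C1, C4-C5, C6-C10 and C10-C3 gain double-bond character, and C1-C6 and C5-C3, the drawn double bonds of the reactant, become bonds of that benzene ring. C4 and C10 now each bear two ring neighbours and one hydrogen.

One level throughout, B3LYP-D3(BJ)/def2-SVP, gas phase, geometries and harmonic frequencies included; in this class one molecule passes through the saddle point; each barrier is taken from the reactant at its lowest located minimum. At absolute zero the vibrations still hold energy, the zero-point energy; its change up to the saddle point corrects the electronic barrier. For this step the calculation gives 16.3 kcal/mol in electronic energy and 14.4 kcal/mol with zero-point energy: its correction is -1.9 kcal/mol. -1.7 kcal/mol is the median correction over 356 of the class's steps, and -1.9 kcal/mol to -1.5 kcal/mol holds four in five of them; the step told here lies at the lower end of that range. A margin of 0.2 kcal/mol around the electronic barrier less 1.7 kcal/mol took in at least four in five of these steps: keep it for a further step. 16.3 kcal/mol less 1.7 kcal/mol leaves 14.6 kcal/mol; computed: 14.4 kcal/mol; the gap, 0.2 kcal/mol, lies inside the margin.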